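The bonds that have to be made and broken are read from the labelled structures: `COC(=O)C[c:3]1[n:6][n:4](C)[c:5](=O)[o:8]1>>COC(=O)C[C:3]#[N+:6][N-:4]C.O=[C:5]=[O:8]`. The step drawn here, read from left to right, is a loss of carbon dioxide from a 1,3,4-oxadiazol-2(3H)-one to a nitrile imine. The reactant is a five-membered ring of C3, N6, N4, C5 and O8, with its two nitrogens side by side and one oxygen in the ring. C3 bears a methylene group that leads to a methyl ester, N4 bears a methyl group, and C5 is a carbonyl carbon with its exocyclic oxygen. Two bonds break, C3-O8 and N4-C5, and no bond forms between atoms that were apart. Both are ring bonds, and the fragment they cut out is C5 with O8 and the carbonyl oxygen. That fragment is carbon dioxide, `O=[C:5]=[O:8]`. C5-O8 rises to a double bond. The other product, `C[N-:4][N+:6]#[C:3]CC(=O)OC`, is an open chain with C3, N6 and N4 in a row. C3-N6 is a triple bond in it. N6 carries a formal positive charge and N4 a formal negative charge, and the two charges stand on neighbouring atoms. No structure was relaxed in a solvent model: each such model acts on the gas-phase geometries as they are; every barrier here is an electronic energy at B3LYP-D3(BJ)/def2-SVP; every barrier is taken from the reactant at its lowest located minimum. This step has a barrier of 56.3 kcal/mol in the gas phase and one of 52.8 kcal/mol in a conductor-like polarizable continuum model of acetonitrile; the shift with the change of medium is -3.5 kcal/mol. Across the 111 steps counted in this class, the same change of medium shifts the barrier by -4.0 kcal/mol in the median, and by -5.4 kcal/mol to -2.7 kcal/mol in eight of ten; this step belongs to those counted and lies within that span. With a further step of the class in view, take 4.0 kcal/mol off its barrier in the gas phase to estimate the one in the conductor-like model of acetonitrile; that estimate has a margin of 1.4 kcal/mol, the farthest that the span runs from its median; that margin is on the change of medium alone. For the step at hand, 56.3 kcal/mol less 4.0 kcal/mol gives 52.3 kcal/mol; in the conductor-like model of acetonitrile the calculation finds 52.8 kcal/mol; the gap, 0.5 kcal/mol, lies inside the margin; the barrier in the gas phase, left as it is, lies 3.5 kcal/mol from the value computed in the conductor-like model of acetonitrile.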